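`C=C/[CH:4]=[CH:2]\[CH:9]=[CH:1]/[CH2:6]c1ccoc1>>C=C[CH2:4]/[CH:2]=[CH:9]\[CH:1]=[CH:6]\c1ccoc1`

`C=C/[CH:4]=[CH:2]\[CH:9]=[CH:1]/[CH2:6]C1OCCO1>>C=C[CH2:4]/[CH:2]=[CH:9]\[CH:1]=[CH:6]\C1OCCO1`

Each of the two reactions drawn here, read from left to right, is a [1,5]-sigmatropic hydrogen shift.

Both reactions share one skeleton: an open chain of seven carbon atoms carrying three double bonds. A vinyl group stands on C4, the chain continues through the double bonds C4-C2 and C9-C1, and it ends at C6, a saturated carbon bearing H6, a second hydrogen and the substituent. In each member the H6-C4 bond forms and the H6-C6 bond breaks. C6-C1 rises to a double bond and C9-C2 rises to a double bond, while C1-C9 drops to a single bond and C2-C4 drops to a single bond.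

The one group that is changed is the substituent. The 3-furyl member carries a five-membered ring of four carbon atoms and one oxygen atom with two double bonds, attached through a carbon that is not bonded to the oxygen. The 1,3-dioxolan-2-yl member carries a saturated five-membered ring of three carbon atoms and two oxygen atoms, attached through the carbon bonded to both oxygen atoms. In both members this group sits directly on C6, an atom that loses a bond to H6. Each product is an open chain of seven carbon atoms with three double bonds, in which C4 is a saturated carbon bearing the former H6 and the vinyl group, and the substituent stands on the double-bond carbon C6.

Either member's barrier starts from the reactant at its lowest located minimum; two barriers that lie 1.0 kcal/mol or less apart count as too close to call; one set of geometries, from the gas phase, serves both media; the numbers compared are electronic energies at B3LYP-D3(BJ)/def2-SVP. For the 3-furyl member the barrier in the gas phase is 36.4 kcal/mol, for the 1,3-dioxolan-2-yl member it is 41.4 kcal/mol; between the two lies a gap of 5.0 kcal/mol, the 3-furyl member being the lower. In a conductor-like polarizable continuum model of toluene one finds a barrier of 36.9 kcal/mol for the 3-furyl member and of 41.5 kcal/mol for the 1,3-dioxolan-2-yl member; the gap is 4.6 kcal/mol, and the lower barrier is the 3-furyl member's. The change from the gas phase to the conductor-like model of toluene moves the 3-furyl member's barrier by +0.5 kcal/mol and the 1,3-dioxolan-2-yl member's by +0.1 kcal/mol; with its sign, as the 1,3-dioxolan-2-yl member's barrier less the 3-furyl member's, the gap reads +5.0 kcal/mol and then +4.6 kcal/mol: a move of 0.4 kcal/mol. For the 243 pairs counted in this class, which 139 reactions make up, the sizes of the moves have these medians: 0.3 kcal/mol for a barrier, 0.1 kcal/mol for a gap; for eight of ten gaps the move is 0.2 kcal/mol or less; taken over the 113 pairs whose gap is called in the gas phase: the same order in the conductor-like model of toluene in 109, the other order in none, too close to call in 4; this pair is among those counted. As for a further pair of this class, take the gap in the gas phase as the estimate of the gap in the conductor-like model of toluene, usually to within 0.2 kcal/mol; a single barrier is another matter: its median move, 0.3 kcal/mol, is at least twice the gap's, 0.1 kcal/mol; the 0.2 kcal/mol comes from the spread of the gaps' moves and says nothing of the error of the continuum model. For this pair the gap's move is 0.4 kcal/mol: beyond the 0.2 kcal/mol that covers eight cases of ten; the pair's order holds: the 3-furyl member has the lower barrier in the gas phase and in the conductor-like model of toluene.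

How often such an estimate holds was counted on some computed cases of the class; for further cases it may hold less often.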